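The dipole `COC(=O)C[C:5]#[N+:8][S-:6]` is a chain of three atoms: carbon C5, then N8, then sulfur S6. N8 carries the formal positive charge and S6 the formal negative one. C5 bears a methylene group, and that methylene bears the methyl ester. The alkene `C[Se][CH:3]=[CH2:1]` has two carbons of different kinds: C3 carries a selenium atom with its methyl group, and C1 is a bare terminal methylene.

Which bonds can form? C5 and S6 must each find a carbon of the alkene, and either product, as drawn, holds a five-membered ring. In the substituted carbon at sulfur path, C5-C1 forms and S6-C3 forms, giving `COC(=O)C[C:5]1=[N:8][S:6][C@H:3]([Se]C)[CH2:1]1`, with the selenium group on the ring carbon bonded to sulfur. In the substituted carbon at carbon path, C5-C3 forms and S6-C1 forms, giving `COC(=O)C[C:5]1=[N:8][S:6][CH2:1][C@H:3]1[Se]C`, with the selenium group on the ring carbon next to C5. In both, C1-C3 drops to a single bond and C5-N8 drops to a double bond. The atoms of the ester group and the methyl group on selenium take no part in any of these changes.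

Which of the two should have the lower barrier, judging from the structures alone? The forecaster reasoned that the selenium lone pair would push electron density onto C1. It reasoned that the ester and the positive charge on N8 would leave the dipole poor in electrons at carbon. The controlling interaction should then be that of the filled orbital of the alkene with the empty orbital of the dipole. The forecaster expected the largest coefficient of the filled orbital on C1 and the larger coefficient of the empty orbital on C5. Matching these two should favour C5-C1, and that would force S6 onto C3. It argued that the product of that path would carry two heteroatoms on one carbon, and that this should already be felt at the transition state. The forecaster expected that the substituted carbon at sulfur path would have the lower barrier.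

What follows is electronic energy at ωB97M-V/def2-TZVP on geometries from B3LYP-D3(BJ)/def2-SVP in the gas phase wherever nothing else is named, with each barrier counted from the separated molecules. On the two barriers, the blind forecast that the substituted carbon at sulfur path would have the lower barrier does not hold: the barrier in electronic energy above the separated molecules at ωB97M-V/def2-TZVP//B3LYP-D3(BJ)/def2-SVP in the gas phase on the substituted carbon at sulfur path, 7.6 kcal/mol, and that on the substituted carbon at carbon path, 7.5 kcal/mol, are about the same.

How wide is the gap between the two paths? Set side by side, the barrier in electronic energy above the separated molecules at ωB97M-V/def2-TZVP//B3LYP-D3(BJ)/def2-SVP in the gas phase of the substituted carbon at carbon path and that of the substituted carbon at sulfur path lie 0.1 kcal/mol apart, which counts as about the same. The substituted carbon at carbon path and the substituted carbon at sulfur path lie too close to name a winner.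

What do the two transition states look like? Bond orders and charges can speak to this. Charges are IAO charges and bond orders are Wiberg bond orders in the IAO basis, at B3LYP-D3(BJ)/def2-SVP. As for the place of these structures on the way from the separated molecules to the ring, the transition state is early in both paths. In the computed structures, the two paths are about the same in the mean share of their change in bond order that the two forming bonds have made and the charge on C5, all at the transition state. Two questions remain open at this point: how evenly the two new bonds have formed, and where the charge sits on the atoms that are joining.

How evenly do the new bonds form? The calculation assigns each path a synchronicity. The synchronicity at the transition state of the substituted carbon at sulfur path, 0.77, is smaller than that at the transition state of the substituted carbon at carbon path, 0.98. Bond by bond, S6-C1 and C5-C3 are about equally far along at the transition state of the substituted carbon at carbon path.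

Where does the charge sit? Sulfur comes next: the charge on S6 at the transition state of the substituted carbon at sulfur path, -0.06 e, is more negative than that at the transition state of the substituted carbon at carbon path, 0.01 e. The alkene carbons carry -0.32 e on C1 at the transition state of the substituted carbon at sulfur path and -0.26 e on C3. On the rival path they carry -0.30 e on C3 at the transition state of the substituted carbon at carbon path and -0.27 e on C1.

How do the two rings stand against the separated molecules? For the two products, the reaction energy in electronic energy between the separate, relaxed molecules of the two sides at ωB97M-V/def2-TZVP//B3LYP-D3(BJ)/def2-SVP in the gas phase on the substituted carbon at carbon path, -56.8 kcal/mol, is lower than that on the substituted carbon at sulfur path, -55.5 kcal/mol.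

What do the barriers look like at the level used for the geometries? The barrier in electronic energy above the separated molecules at B3LYP-D3(BJ)/def2-SVP in the gas phase on the substituted carbon at carbon path, 2.0 kcal/mol, is higher than that on the substituted carbon at sulfur path, 0.8 kcal/mol.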